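`N[CH:6]([NH:3][NH2:10])[CH3:9]>>[H]/[N:10]=[NH+:3]/[CH-:6]N.[CH4:9]` is the first reaction, and `C[C:7](C)([CH:8]=O)[CH2:11][OH:5]>>C[C:7](C)=[CH2:11].O=[CH:8][OH:5]` is the second reaction. When the amino-substituted hydrazine sheds methane and the hydroxy aldehyde splits into isobutene and formic acid, which of the two barriers is the higher in electronic energy, and what gap lies between them in free energy?

The reactant of the first reaction, `N[CH:6]([NH:3][NH2:10])[CH3:9]`, counts five heavy atoms: two carbons and three nitrogens. The central atom is C6, a saturated carbon with four different neighbours: one hydrogen, an amino group, the methyl carbon C9 and the nitrogen N3. N3 bears one hydrogen and continues to N10, the open end of the chain, which bears two hydrogens, one of them named H10. C6 holds two nitrogen substituents, the amino group and the hydrazine unit made up of N3 and N10. Nine bonds to hydrogen can be counted in the drawing: three on C9, one on C6, two on the amino nitrogen, one on N3 and two on N10. The right side of the arrow holds two species. One of them, `[CH4:9]`, is methane, built from C9, its three hydrogens and H10. The other, `[H]/[N:10]=[NH+:3]/[CH-:6]N`, holds the remaining four heavy atoms. The amino group is still on C6, C6 is still bonded to N3, and the nitrogen-nitrogen link is now drawn double. N3 and C6 each keep their one hydrogen, and N10 is left with one. The drawing puts a positive formal charge on N3 and a negative formal charge on C6; the two cancel, and the species is neutral overall, like the reactant. Among the bonds that change, C9-H10 forms, C6-C9 breaks and N10-H10 breaks. In words, the methyl group departs from C6 and picks up H10, which comes from the terminal nitrogen N10. What stands at the end that did not stand at the start is a free methane molecule, a nitrogen-nitrogen double bond and a pair of opposite formal charges.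

The reactant of the second reaction, `C[C:7](C)([CH:8]=O)[CH2:11][OH:5]`, counts seven heavy atoms: five carbons and two oxygens. The central atom is C7, a quaternary carbon bonded to four carbons: two methyl groups, the formyl carbon C8 and the methylene carbon C11. C8 carries one hydrogen and a doubly bonded oxygen. C11 carries two hydrogens and the hydroxyl oxygen O5, which holds one hydrogen. An aldehyde group and a primary alcohol group stand on the same quaternary carbon. Ten bonds to hydrogen can be counted in the drawing: six on the two methyl groups, one on C8, two on C11 and one on O5. The right side of the arrow again holds two species. One of them, `C[C:7](C)=[CH2:11]`, is isobutene, in which C7 keeps its two methyl groups and is joined to C11. The other, `O=[CH:8][OH:5]`, is formic acid, in which C8 keeps its hydrogen and its doubly bonded oxygen and is joined to O5. Among the bonds that change, C8-O5 forms, C7-C8 breaks, C11-O5 breaks and C7-C11 rises to a double bond. In words, the formyl group departs from C7, and O5 passes from C11 to C8 with its hydrogen. The hydrogen counts on C8, C11 and O5 are the same on both sides of the arrow. In the optimised transition state the reacting atoms form a ring of four atoms. What stands at the end that did not stand at the start is a carbon-carbon double bond and a carboxylic acid group, and neither product carries a formal charge.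

Side by side, the two drawings share a plan. Each starts from one neutral molecule and ends as two neutral species. In each, one bond forms and two bonds break, and one of the bonds that break joins two carbons. In each, an atom leaves one heavy atom and binds to another: a hydrogen in the first reaction, an oxygen with its hydrogen in the second reaction. The drawings also part in several ways. The reactant of the first reaction holds three nitrogens and no oxygen; the reactant of the second reaction holds two oxygens and no nitrogen. The first reaction ends with an alkane and a species drawn with separated charges; the second reaction ends with an alkene and a carboxylic acid, with no charges drawn. For the hydrazine and the hydroxy aldehyde as a pair, one or more of the bonds that form or break in the first reaction end at a hydrogen atom, in the second reaction none does; both start from one molecule and end as more than one; the two are paired because their electronic barriers lie within 5.0 kcal/mol, their heavy atoms within three, they share no molecule and are not of one class.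

All barriers here stand at ωB97M-V/def2-TZVP on geometries from B3LYP-D3(BJ)/def2-SVP in the gas phase; each barrier is counted from the minimum at the reactant end of the path. Zero-point and thermal terms come from a frequency calculation at B3LYP-D3(BJ)/def2-SVP, at 298.15 K. For the first reaction, in kcal/mol: 66.6 in electronic energy, 61.4 with zero-point energy, 61.6 as an enthalpy, 60.7 as a free energy (harmonic, 1 atm), 61.0 as a free energy (low modes after Grimme, 1 M). From electronic energy to free energy, the second reaction's barrier in kcal/mol reads 62.2 (electronic energy), 60.3 (zero-point energy added), 60.0 (enthalpy), 60.7 (free energy, harmonic, 1 atm), 60.6 (free energy, low modes after Grimme, 1 M).

Each drawing has one molecule on the left of its arrow and two species on the right. Moving the standard state from 1 atm to 1 M leaves both free-energy barriers as they are: in each reaction one species goes in and one saddle point comes out. What is left of the last step once the standard state is set aside, about +0.3 in the first reaction and about 0.0 kcal/mol in the second, is the low modes' treatment after Grimme.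

The first reaction's barrier is the higher by 4.4 kcal/mol in electronic energy; in free energy (low modes after Grimme, 1 M) no more than 1.0 kcal/mol lies between the two. Zero-point energy changes the first reaction's barrier less the second's by -3.3, the step to enthalpy by +0.5, the step to free energy by -1.6 and the last step by +0.4 kcal/mol: -4.0 kcal/mol in all, from +4.4 kcal/mol in electronic energy to +0.4 kcal/mol in free energy (low modes after Grimme, 1 M); a plus raises the first reaction's barrier against the second's. Of the four steps zero-point energy moves the gap most; among pairs of this kind (a hydrogen at the changing bonds in one reaction alone; both from one molecule to more than one) drawn as this one is, computed alike, in which one step leads at all, it is that step in 81 of every 100. Adding zero-point energy moves the first reaction's barrier by -5.2 and the second reaction's by -1.9 kcal/mol: the first reaction's step is the lower by 3.3 kcal/mol.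

N10-H10 is one of the two bonds to hydrogen on the terminal nitrogen of the hydrazine unit. Above 2,500 cm-1 the first reaction has nine modes in the reactant and eight at the saddle point, the second ten and ten; in both the first count equals the number of bonds to hydrogen atoms; the first reaction has one such mode fewer at its saddle point and one bond to hydrogen that breaks, N10-H10; the second reaction has none fewer and none that breaks. Across the hydrazine and the hydroxy aldehyde, with the stretches of the bonds to hydrogen set apart from everything else, the first reaction's zero-point step has -4.5 from the modes above 2,500 cm-1 and -0.7 kcal/mol from all other modes together, the second's +0.4 and -2.3 kcal/mol: the part of the modes above 2,500 cm-1 is the lower in the first reaction, by 4.9 kcal/mol. For the methane-shedding hydrazine and the splitting hydroxy aldehyde, as in 82 of 100 pairs of this kind, the reaction with a hydrogen among the atoms whose bonds form or break has the lower zero-point step; this share is counted over all pairs of the kind, and asks only which zero-point step is the lower. The modes above 2,500 cm-1 are the stretches of the bonds to hydrogen; in the first reaction the hydrogen whose bond breaks has no such stretch at the saddle point, and that stretch's zero-point energy comes off the barrier; all other modes together take back 1.6 kcal/mol of the 4.9 kcal/mol that the modes above 2,500 cm-1 put between the two zero-point steps.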